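`CC1(C)[CH2:2][C:1]1(N)[O:9][C:8](=O)O`

The ring of atoms in which the bonds change, four atoms at the saddle point, is made up of C1, C2, C8 and O9 in `CC1(C)[CH2:2][C:1]1(N)[O:9][C:8](=O)O>>CC(C)([CH2:2][C:8](=O)O)[C:1](N)=[O:9]`. A carbon-carbon bond forms, a carbon-carbon bond breaks, a carbon-oxygen bond breaks and a carbon-oxygen single bond becomes a double bond: this pattern the step shares with the other members of its class, steps that start from one molecule, all from two public data sets, all recomputed at one level. Of a structure only the changing bonds, and which of them have an atom in common, decide on membership; 10 non-hydrogen atoms is the largest member's size.

The starting material is a cyclopropane: C1, the methylene carbon C2 and a third ring carbon that carries two methyl groups. C1 carries an amino group and the oxygen O9 beside its two ring bonds. O9 links C1 to C8, the carbon of a carbonic acid half ester, and C8 carries a carbonyl oxygen and a hydroxyl group as well. Read along the chain, C2 is joined to C1, C1 to O9 and O9 to C8, and that chain of four atoms has its open ends at C2 and C8. In this step C2-C8 forms, C1-C2 breaks and C8-O9 breaks. C1-O9 rises to a double bond. The product is an open chain with no ring left. C1 now bears the amino group and the double bond to O9: a primary amide. C2 now bears C8, the carbon of a carboxylic acid group.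

One level throughout, B3LYP-D3(BJ)/def2-SVP, gas phase, geometries and harmonic frequencies included; in this class one molecule passes through the saddle point; each barrier is taken from the minimum at the reactant end of the path. Vibrations keep half a quantum each even at absolute zero: the zero-point energy; its change on the way to the saddle point goes into the barrier. In electronic energy the barrier is 54.8 kcal/mol, with zero-point energy 52.4 kcal/mol: this step's correction comes to -2.4 kcal/mol. Counted over 101 of the class's steps, the correction has a median of -3.2 kcal/mol; the middle four fifths reach from -4.4 kcal/mol to -2.2 kcal/mol; the step told here lies inside that range. A margin of 1.2 kcal/mol around the electronic barrier less 3.2 kcal/mol took in at least four in five of these steps: keep it for a further step. Tried on this step: 54.8 kcal/mol with 3.2 kcal/mol taken off comes to 51.6 kcal/mol; the calculation gives 52.4 kcal/mol: 0.8 kcal/mol off, inside the margin.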